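`O=[C:6]1[CH2:3][C@@:4](c2ccccc2)(c2ccc(Cl)cc2)[O:1]1>>O=[C:6]=[O:1].Clc1ccc([C:4](c2ccccc2)=[CH2:3])cc1`

`O=[C:6]1[CH2:3][C@:4](c2ccccc2)(c2ccccc2F)[O:1]1>>O=[C:6]=[O:1].Fc1ccccc1[C:4](c1ccccc1)=[CH2:3]`

One class holds both reactions shown: taken from left to right as drawn, either one is a loss of carbon dioxide from a beta-lactone ([2+2] cycloreversion to an alkene).

Both reactions have the same four-membered ring on the left-hand side, with O1, C6, C3 and C4 as its ring atoms. C6 is the carbonyl carbon of the lactone, bonded to O1 and C3. C3 is a methylene carbon, and C4 is bonded to C3, to O1, to a phenyl group and to one further aryl group. The right-hand side of each reaction holds two molecules. One is carbon dioxide, made up of C6, O1 and the carbonyl oxygen. The other is an alkene with C3 as its methylene end and C4 as the carbon that bears both aryl groups. C3-C6 breaks and C4-O1 breaks, in both reactions, so the ring is gone on the right-hand side. C3-C4 rises to a double bond, and O1-C6 rises to a double bond. The one group that is changed is the aryl group that shares C4 with the phenyl group: a 4-chlorophenyl group in the 4-chlorophenyl member and a 2-fluorophenyl group in the 2-fluorophenyl member. On each side this group sits directly on C4, an atom whose bonds change. In the 4-chlorophenyl member, the chlorine stands further off, at the para position of the aryl ring relative to the carbon bonded to C4. In the 2-fluorophenyl member, the fluorine stands on the ring carbon next to the carbon bonded to C4.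

The four numbers rest on the structures optimised at B3LYP-D3(BJ)/def2-SVP, on which the harmonic frequencies are computed at the same level; one definition serves both members: right-hand side less left-hand side, taken between the separate, relaxed molecules of the two sides; a difference of 1.0 kcal/mol or less is too close to call; above that, the lower reaction energy is the more negative or less positive one; the level B3LYP-D3(BJ)/def2-SVP and the gas phase are common to the four reaction energies; the conditions behind a free energy are an ideal gas at 1 atm for each molecule, and 298.15 K; where one molecule becomes two, vibration is traded for the free motion of a further molecule, and the entropy so gained puts the reaction energy in free energy below the electronic one. Taken in electronic energy, the reaction energy is -12.1 kcal/mol in the 4-chlorophenyl member's case and -9.8 kcal/mol in the 2-fluorophenyl member's; the difference comes to 2.3 kcal/mol, and the lower value belongs to the 4-chlorophenyl member. For the reaction energy in free energy the calculation returns -25.0 kcal/mol for the 4-chlorophenyl member and -23.2 kcal/mol for the 2-fluorophenyl member, so that the 4-chlorophenyl member lies 1.8 kcal/mol lower. The difference, the 2-fluorophenyl member's reaction energy less the 4-chlorophenyl member's, is what a formal exchange would cost or give: the 2-fluorophenyl member's reaction forwards together with the 4-chlorophenyl member's backwards. The step from electronic energy to free energy changes the reaction energy of the 4-chlorophenyl member by -12.9 kcal/mol and that of the 2-fluorophenyl member by -13.4 kcal/mol; that takes the difference from +2.3 kcal/mol to +1.8 kcal/mol: a change of 0.5 kcal/mol. From 106 reactions of this class 196 pairs were formed and counted: this change of the kind of energy shifts a reaction energy by 13.7 kcal/mol and the difference within a pair by 0.4 kcal/mol, median sizes; in eight pairs out of ten the difference changes by at most 0.7 kcal/mol; for the 140 pairs that can be ranked in electronic energy, the ranking in free energy is the same in 133, reversed in none and too close to call in 7; this pair was itself counted. If the pair is a new one of this class, the difference in electronic energy is kept as the estimate in free energy, with 0.7 kcal/mol either way covering eight cases out of ten; the lower member stays the lower in 133 of 140 pairs that can be ranked; one reaction energy alone shifts by 13.7 kcal/mol in the median, at least double the 0.4 kcal/mol of a difference; what is measured is the change of the kind of energy, not the error of the harmonic treatment. For this pair the rule is off by 0.5 kcal/mol, a miss within the 0.7 kcal/mol that covers eight pairs in ten; in electronic energy as in free energy, the lower reaction energy belongs to the 4-chlorophenyl member.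

How often such an estimate holds was counted on some computed cases of the class; for further cases it may hold less often.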